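Reading `C[CH:2]=[C:6]=O.C1C[CH:8]=[CH:7]1>>C[C@H:2]1[C:6](=O)[C@H:7]2CC[C@@H:8]12` from left to right, C2-C8 forms, C6-C7 forms, C2-C6 drops to a single bond and C7-C8 drops to a single bond. As drawn, from left to right, this step is a [2+2] cycloaddition of a ketene with an alkene to a cyclobutanone. The ketene `C[CH:2]=[C:6]=O` has C6 as its central carbon, doubly bonded to oxygen and to C2, and C2 bears a methyl group and one hydrogen. The alkene `[CH:8]1=[CH:7]CC1` is cyclobutene: its ring double bond joins C7 and C8, each of which bears one hydrogen and one ring methylene. The product `C[C@H:2]1[C:6](=O)[C@H:7]2CC[C@H:8]21` holds a new four-membered ring of C2, C6, C7 and C8, which shares C7 and C8 with the ring of the alkene; C6 is now a ketone carbon bonded to C2 and C7, and C2, C7 and C8 are each drawn as stereocentres bearing one hydrogen. Both barriers are electronic energies in the gas phase, counted from the separated molecules, on geometries from B3LYP-D3(BJ)/def2-SVP. The barrier of this step: 35.7 kcal/mol at B3LYP/def2-SVP; 29.1 kcal/mol at B3LYP-D3(BJ)/def2-SVP; the move, -6.6 kcal/mol. The median move among 80 steps of its class computed alike is -6.1 kcal/mol; eight of ten of those steps lie between -7.0 kcal/mol and -5.1 kcal/mol: this step lies inside that span. For a next step computed alike expect the barrier at B3LYP-D3(BJ)/def2-SVP within 1.0 kcal/mol of its barrier at B3LYP/def2-SVP plus the class's median: it held in eight of ten or more of these steps. The bare distance between this step's two barriers is 6.6 kcal/mol; with the median added the sum reads 29.6 kcal/mol and misses by 0.5 kcal/mol: within the allowance. This step belongs to the 80 steps counted.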